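`N#C[C:4]#[N+:9][O-:2].C[C:5](C)=[CH:6]C#N>>C[C:5]1(C)[C:4](C#N)=[N:9][O:2][C@H:6]1C#N`

`N#C[C:4]#[N+:9][O-:2].C[C:5](C)=[CH:6]C=O>>C[C:5]1(C)[C:4](C#N)=[N:9][O:2][C@H:6]1C=O`

Each of the two reactions drawn here, read from left to right, is a 1,3-dipolar cycloaddition of a nitrile oxide to an alkene.

In both reactions the nitrile oxide is the same molecule: a chain of O2, N9 and C4, with the negative charge on O2, the positive charge on N9, a triple bond between N9 and C4, and a cyano group on C4. The alkene keeps the same frame too: C5 carries two methyl groups, C6 carries one hydrogen, and a double bond joins C5 to C6. Two bonds form, and they are the same two in each case: C4-C5 joins the carbon end of the nitrile oxide to the dimethyl carbon of the alkene, and O2-C6 joins its oxygen end to the other alkene carbon. No bond is drawn as breaking outright. C5-C6 drops to a single bond, and C4-N9 drops from a triple to a double bond. The one change sits on C6. The cyano member has a cyano group there and the formyl member a formyl group, directly on an atom of the new bond O2-C6. Each product is a five-membered ring of C4, C5, C6, O2 and N9, with a double bond between C4 and N9; C6 keeps its hydrogen and its varied group.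

All barriers here are electronic energies in the gas phase; the energies at both levels rest on the geometries optimised at B3LYP-D3(BJ)/def2-SVP; the zero of both barriers is the separated molecules; a gap is called only where it is larger than 1.0 kcal/mol. At B3LYP-D3(BJ)/def2-SVP the calculation gives 13.5 kcal/mol for the cyano member and 10.9 kcal/mol for the formyl member; between the two lies a gap of 2.6 kcal/mol, the formyl member being the lower. The barriers at ωB97M-V/def2-TZVP are 17.4 kcal/mol for the cyano member and 14.2 kcal/mol for the formyl member; the formyl member's is the lower by 3.2 kcal/mol. Set against B3LYP-D3(BJ)/def2-SVP, ωB97M-V/def2-TZVP moves the cyano member's barrier by +3.9 kcal/mol and the formyl member's by +3.3 kcal/mol; the gap, the formyl member's barrier less the cyano member's, goes from -2.6 kcal/mol to -3.2 kcal/mol: a move of 0.6 kcal/mol. Across 781 counted pairs of 884 reactions in this class, the same change of level moves a barrier by 4.8 kcal/mol in the median and a pair's gap by 0.3 kcal/mol, sizes without sign; eight of ten gaps move by 0.6 kcal/mol or less; where the gap is called at B3LYP-D3(BJ)/def2-SVP, in 445 pairs, the order holds at ωB97M-V/def2-TZVP in 409, turns in none and is too close to call in 36; this pair is one of those counted. As for a further pair of this class, carry the gap over from B3LYP-D3(BJ)/def2-SVP to ωB97M-V/def2-TZVP unchanged and allow 0.6 kcal/mol, which covers eight cases of ten; a barrier by itself moves by 4.8 kcal/mol in the median, at least twice as far as a gap (0.3 kcal/mol); the 0.6 kcal/mol comes from the spread of the gaps' moves and says nothing of the error of either level. With 0.6 kcal/mol, the move of this pair's gap lies within the allowance of 0.6 kcal/mol; the order of the two holds, with the formyl member the lower at B3LYP-D3(BJ)/def2-SVP as at ωB97M-V/def2-TZVP.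

How often such an estimate holds was counted on some computed cases of the class; for further cases it may hold less often.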